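`Fc1c(F)c(F)c([C:9]2=[CH:5][CH2:8][CH:7]=[CH:2][CH2:11]2)c(F)c1F`

The pentafluorophenyl group sits on C9, a ring carbon of `Fc1c(F)c(F)c([C:9]2=[CH:5][CH2:8][CH:7]=[CH:2][CH2:11]2)c(F)c1F` that carries no hydrogen. Its ring has six carbon atoms and two double bonds. C9 is joined to C5 by one of these double bonds, and the other double bond is C2-C7. The second ring neighbour of C9 is C11, a methylene carbon that bears H11. The other methylene carbon is C8, which bears H8 and is flanked by C5 and C7. The two ends of the step can be read directly: H8-C8 and C11-H11 break, H8-H11 forms, hydrogen leaves as `[H][H]`, and the ring of `Fc1c(F)c(F)c(-c2ccccc2)c(F)c1F` is aromatic as drawn.

From these structures one would expect a single cyclic rearrangement of electrons across the ring. The forecaster reasoned that both carbon-hydrogen bonds would break and the hydrogen-hydrogen bond would form in that one event. It argued that a radical or ionic intermediate with one hydrogen gone would lie above a concerted transition state, and it expected one transition state on a path of one stage. The forecaster reasoned that two carbon-hydrogen bonds, which it mistook for strong ones although both are doubly allylic and so weak for their kind, would have to stretch before the developing hydrogen-hydrogen bond and the emerging aromatic ring could pay the cost back. It thought that the pentafluorophenyl group would be too remote from the breaking bonds to shift the barrier by more than a margin. The forecaster judged that the two carbon-hydrogen bonds would be nearly equivalent and that the cyclic nature of the shift would keep them in step. The transition state should sit roughly midway along the path, with both carbon-hydrogen bonds stretched and the new bond partly made.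

For the energies that now come in, unless something else is named, an energy here is an electronic energy at B3LYP-D3(BJ)/def2-SVP in the gas phase, and a barrier is counted from the minimum at the reactant end of the path. For the bonds, the bond orders are of Wiberg's kind, in the IAO basis and the charges are IAO charges. Now the path itself, followed from the reactant end to the product end. The blind forecast that the path would run in one stage holds: the path has a single stage. The atoms to watch are H8, H11, C8 and C11, the two hydrogens and their carbons. In the calculation, 2% into the stretch of the path in which the bonds change, the electronic energy at B3LYP-D3(BJ)/def2-SVP in the gas phase stands at 20.5 kcal/mol above the minimum at the reactant end of the path; H8-H11 is 1.62 Å long (bond order 0.04), H8-C8 is 1.15 Å long (0.86), C11-H11 is 1.15 Å long (0.87).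

Where does the transition state lie? Along the computed path, the transition state comes at 36% of the stretch of the path in which the bonds change. As for the position of the saddle point among the bond changes, the blind forecast that the transition state would be central holds: judged by how far the bond changes have come, the transition state is central. How high is the saddle point? The computed climb comes out as a barrier of 45.9 kcal/mol in electronic energy above the minimum at the reactant end of the path at B3LYP-D3(BJ)/def2-SVP in the gas phase. Right beside it stands a barrier of 49.7 kcal/mol in electronic energy above the minimum at the reactant end of the path at ωB97M-V/def2-TZVP//B3LYP-D3(BJ)/def2-SVP in the gas phase. For the height of the climb, the blind forecast of 42.0 kcal/mol for the barrier in electronic energy above the minimum at the reactant end of the path at B3LYP-D3(BJ)/def2-SVP in the gas phase lies 3.9 kcal/mol under the calculated value.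

And how do the two carbon-hydrogen bonds move relative to each other? H8-C8 and C11-H11 are about equally far along at the transition state. Turning to the whole course of the path, the blind forecast that the two bonds would change together along the path holds: along the path H8-C8 and C11-H11 change together. Beyond the transition state the same three bonds remain the ones to watch. On the other side of the saddle point, 50% into the stretch of the path in which the bonds change, the electronic energy at B3LYP-D3(BJ)/def2-SVP in the gas phase stands at 42.6 kcal/mol above the minimum at the reactant end of the path; H8-H11 is 0.88 Å long (bond order 0.66), H8-C8 is 1.67 Å long (0.25), C11-H11 is 1.66 Å long (0.26).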